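Two bicyclic lactones are compared, and they differ in one group. The trifluoromethyl member is `C[C:3]1=[CH:2][C@@:4]2(C(F)(F)F)[CH:11]=[CH:7][C@@H:8]1[C:6](=O)[O:10]2` and the phenyl member is `C[C:3]1=[CH:2][C@@:4]2(c3ccccc3)[CH:11]=[CH:7][C@@H:8]1[C:6](=O)[O:10]2`. In both, a six-membered carbon ring carries a methyl group on C3 and has C3-C2 and C7-C11 drawn double. A bridge of C6 and O10 spans the ring from C8 to C4, with C6 bearing a carbonyl oxygen. The varied group stands on C4, the bridgehead that also holds O10. The step as drawn for the trifluoromethyl member is `C[C:3]1=[CH:2][C@@:4]2(C(F)(F)F)[CH:11]=[CH:7][C@@H:8]1[C:6](=O)[O:10]2>>O=[C:6]=[O:10].C[c:3]1[cH:8][cH:7][cH:11][c:4](C(F)(F)F)[cH:2]1`. C8-C6 breaks, C4-O10 breaks, and the bridge leaves as carbon dioxide. The ring that remains is a benzene ring, with the methyl group on C3, the varied group on C4 and C2 between them. The change sits directly on an atom that loses a bond.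

The forecaster reasoned that the carbon-oxygen bond would loosen ahead of the other and that C4 would take on partial positive character. It argued that a phenyl group on C4 would delocalize that charge through its ring and pull the barrier down. A trifluoromethyl group was expected to withdraw electron density from C4 and push the barrier up. The forecaster assumed that the reactant would feel either group much less. It concluded that the phenyl member would have the clearly lower barrier, and it put a figure on the gap.

The level is ωB97M-V/def2-TZVP//B3LYP-D3(BJ)/def2-SVP in the gas phase and the energies are given in electronic energy, unless something else is named; a barrier is counted from the minimum at the reactant end of the path. On the direction of the effect: the blind forecast that the phenyl member would have the lower barrier holds: the barrier in electronic energy above the minimum at the reactant end of the path at ωB97M-V/def2-TZVP//B3LYP-D3(BJ)/def2-SVP in the gas phase for the trifluoromethyl member, 20.3 kcal/mol, is higher than that for the phenyl member, 15.4 kcal/mol. The blind forecast of 4.0 kcal/mol for the gap by which the phenyl member would lie below the other, both barriers taken in electronic energy above the minimum at the reactant end of the path at ωB97M-V/def2-TZVP//B3LYP-D3(BJ)/def2-SVP in the gas phase, came out 0.9 kcal/mol too small, which counts as a hit. From the trifluoromethyl member to the phenyl member, the barrier in electronic energy above the minimum at the reactant end of the path at ωB97M-V/def2-TZVP//B3LYP-D3(BJ)/def2-SVP in the gas phase of the phenyl member lies 4.9 kcal/mol below that of the trifluoromethyl member.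

Now to the transition states. The breaking bond on the carbon that bears the varied group is C4-O10. C4-O10 at the transition state of the trifluoromethyl member, 1.93 Å, and that bond at the transition state of the phenyl member, 1.92 Å, are about the same. The remaining breaking bond is C8-C6. C8-C6 at the transition state of the trifluoromethyl member, 1.74 Å, is longer than that bond at the transition state of the phenyl member, 1.67 Å. By bond order is meant the Wiberg bond order in the IAO basis, at B3LYP-D3(BJ)/def2-SVP. How far have the two bonds come? The two breaking bonds have made 39% of their change in bond order on average at the transition state of the trifluoromethyl member, and the two breaking bonds have made 34% of their change in bond order on average at the transition state of the phenyl member. C4-O10 is further along than C8-C6 at the transition state of the trifluoromethyl member; at the transition state of the phenyl member, C4-O10 is further along than C8-C6. The transition state is early in both members. How evenly do the two bonds change? The synchronicity at the transition state of the phenyl member, 0.57, is smaller than that at the transition state of the trifluoromethyl member, 0.70. At the end of the path, the reaction energy in electronic energy between the minima at the two ends of the path at ωB97M-V/def2-TZVP//B3LYP-D3(BJ)/def2-SVP in the gas phase for the trifluoromethyl member, -47.3 kcal/mol, and that for the phenyl member, -46.4 kcal/mol, are about the same.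

Does the C8-C6 distance at the transition state go along with the barrier here?

In this pair the lower barrier in electronic energy above the minimum at the reactant end of the path at ωB97M-V/def2-TZVP//B3LYP-D3(BJ)/def2-SVP in the gas phase goes with the shorter C8-C6 distance at the transition state.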